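Bonds to make and break in `C[SiH:6](C)[C@H:1]1[CH:9]=[CH:7][CH:4]=[C:5]1c1ccccc1>>C[SiH:6](C)[C@@H:9]1[CH:1]=[C:5](c2ccccc2)[CH:4]=[CH:7]1`: Si6-C9 forms and Si6-C1 breaks. The step drawn here, read from left to right, is a [1,5]-sigmatropic shift of a silyl group around a cyclopentadiene ring.

Note to self on the reactant: it is a five-membered carbon ring with one saturated ring carbon and four unsaturated ones. Going round the ring from the saturated carbon, the atoms are C1, C9, C7, C4, C5, and back to C1. C1 bears one hydrogen and the dimethylsilyl group through Si6, and it is drawn as a stereocentre. Si6 carries two methyl groups and one hydrogen of its own. The two ring double bonds are C9-C7 and C4-C5, with the single bond C7-C4 between them. C5 carries the phenyl group and no hydrogen, while C9, C7 and C4 carry one hydrogen each. The ring neighbours of C1 are therefore C5, with the phenyl group, and C9, with a hydrogen. The silicon goes to C9.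

In the same step, four ring bonds change order: C1-C5 rises to a double bond, C7-C4 rises to a double bond, C9-C7 drops to a single bond, and C4-C5 drops to a single bond. The methyl groups and the hydrogen on Si6 keep their places, and the phenyl group stays on C5.

New in the product: C9 is the saturated ring carbon, bearing Si6 and one hydrogen, and C1 is an unsaturated ring carbon with one hydrogen. C1 now stands between the silicon-bearing carbon and the phenyl-bearing C5.

Barriers from the reactant at its lowest located minimum, in electronic energy, in the gas phase, on geometries optimised at B3LYP-D3(BJ)/def2-SVP. The barrier of this step: 12.2 kcal/mol at M06-2X/def2-TZVP; 13.2 kcal/mol at ωB97M-V/def2-TZVP; the move, +1.0 kcal/mol. Of its class 212 steps are computed alike: for them that move has a median of +1.0 kcal/mol, and eight of ten lie between +0.7 kcal/mol and +1.1 kcal/mol: this step lies inside that span. Add the class's median to a barrier at M06-2X/def2-TZVP: in eight of ten or more of these steps the sum lay within 0.3 kcal/mol of the barrier at ωB97M-V/def2-TZVP; on a next step of the class allow for as much. On this step itself 12.2 kcal/mol with the median added gives 13.2 kcal/mol, 0.0 kcal/mol from the 13.2 kcal/mol at ωB97M-V/def2-TZVP: within that allowance.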